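`n1c(Cc2ccc(cc2)F)n[c:2]([CH2:3])o1.COC(=O)[CH:4]=[CH2:9]`

The forecaster looked at this drawing and began with the radical carbon C3: `n1c(Cc2ccc(cc2)F)n[c:2]([CH2:3])o1.COC(=O)[CH:4]=[CH2:9]>>c1c(F)ccc(Cc2n[c:2](on2)[CH2:3][CH2:9][CH:4]C(=O)OC)c1`. The change drawn is an addition of a carbon radical to an alkene bearing an acceptor group.

The substrate is built on a five-membered ring with two nitrogens and one oxygen, and a fluorobenzyl group stands on that ring. Its methylene end C3 is joined to ring carbon C2. The methyl acrylate has the double bond C9-C4, with the ester group on C4 and C9 as the terminal carbon. The new bond is C3-C9, C9-C4 falls to a single bond, and the product carries its radical centre on C4.

The forecaster reasoned that the unpaired electron on C3 would spread into the ring as in a benzyl radical. That stabilisation should be weaker here with a ring poor in electrons. It should also cost reactivity, since part of it would be lost on addition. The forecaster thought that the ring would make the radical less nucleophilic. Both partners should then be somewhat electrophilic, and polar help should be modest. The barrier should therefore depend mainly on the energy released and the delocalisation lost. The forecaster argued that attraction between the partners would be partly lost at the more rigid transition state, and that this would add to the barrier. A stabilised attacking centre should also give a forming C3-C9 bond a little shorter than a very reactive methyl-type radical would.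

Now for the calculation. Both energies and geometries were computed with a neural network potential named OrbMol v2. Energies are gas-phase electronic energy, measured from the complex of the two partners.

The step needs a 5.5 kcal/mol barrier. The blind forecast of 11.0 kcal/mol for the barrier lay 5.5 kcal/mol too high. Next comes a -22.9 kcal/mol reaction energy between the minima at either end. Only one starting arrangement and conformer of the partners was followed.

Now the bonds that change. The acrylate's double bond shows a C9-C4 length of 1.32 Å at the reactant end of the path, a C9-C4 distance of 1.35 Å in the transition state and a C9-C4 distance of 1.48 Å in the path's last minimum. The bond from the ring to the methylene shows C2-C3 of length 1.39 Å at the start of the path, a C2-C3 distance of 1.42 Å at the saddle point and a C2-C3 distance of 1.48 Å in the path's last minimum. The bond between the two partners shows C3-C9 measuring 1.55 Å at the path's end and a C3-C9 distance of 2.24 Å in the transition state. The forecast of 2.28 Å for C3-C9 lay 0.04 Å too long. The potential aims to copy ωB97M-V in def2-TZVPD.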